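`O=[C:7]1CN[CH:6]=[N:5][O:4]1`

Two bonds have to be made and one has to be broken in this rearrangement: N5-C7 forms, C6-O4 forms, and C7-O4 breaks. The reactant `O=[C:7]1CN[CH:6]=[N:5][O:4]1` is a six-membered ring in which the ring oxygen O4 links the carbonyl carbon C7 to the nitrogen N5, and N5 is drawn with a double bond to C6. In the product `O=[C:7]1CN[CH:6]2[N:5]1[O:4]2` the acyl carbon C7 is attached to N5, while O4 bridges N5 and C6 in a three-membered ring that is fused to a five-membered one. The C6-N5 bond drops to a single bond as drawn. The four reacting atoms O4, N5, C6 and C7 make up a ring of four in the transition state.

The drawn structures leave several matters open. Do the three bond changes take place in one event or in separate ones? Which of them has come further at the saddle point? Where on the path does that saddle point lie, and how high is it?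

Two conventions are needed for what comes next. On bonding, by bond order is meant the Wiberg bond order in the IAO basis, by charge the IAO charge. On energies, the level is B3LYP-D3(BJ)/def2-SVP in the gas phase and the energies are given in electronic energy, unless something else is named; a barrier is counted from the minimum at the reactant end of the path.

The place to begin is the reactant end of the path, with attention to the distance between N5 and C7, the distance between C6 and O4, and the state of the ring bond of the acyl carbon to oxygen. The calculation gives that at 1% of the stretch of the path in which the bonds change the electronic energy at B3LYP-D3(BJ)/def2-SVP in the gas phase is 18.1 kcal/mol above the minimum at the reactant end of the path, with N5-C7 at 2.15 Å (bond order 0.06), C6-O4 at 2.25 Å (0.04), C7-O4 at 1.37 Å (0.95).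

The next thing to look at is the sequence of events. According to the calculation, along the path the bonds change in one stage. Within that single event the ordering of the oxygen's new bond relative to the other two changes is defined: along the path C6-O4 lags behind N5-C7, and along the path C7-O4 changes before C6-O4.

As to the location of the saddle point, the transition state comes at 51% of the stretch of the path in which the bonds change. By the calculated bond orders, judged by how far the bond changes have come, the transition state is central. How do the changing bonds compare there? The calculation finds that at the transition state, N5-C7 is further along than C6-O4, and that C7-O4 is further along than C6-O4 at the transition state.

The height of the saddle point can now be given. The calculation yields a barrier of 66.5 kcal/mol in electronic energy above the minimum at the reactant end of the path at B3LYP-D3(BJ)/def2-SVP in the gas phase. A single-point evaluation on the same geometries yields a barrier of 61.9 kcal/mol in electronic energy above the minimum at the reactant end of the path at ωB97M-V/def2-TZVP//B3LYP-D3(BJ)/def2-SVP in the gas phase.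

What remains is the product end, where the quantity to inspect is the closing of the three-membered ring between C6 and O4, alongside the separation of C7 from O4. The calculation gives that at 97% of the stretch of the path in which the bonds change the electronic energy at B3LYP-D3(BJ)/def2-SVP in the gas phase is 37.4 kcal/mol above the minimum at the reactant end of the path, with N5-C7 at 1.46 Å (bond order 0.92), C6-O4 at 1.57 Å (0.76), C7-O4 at 2.14 Å (0.08).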